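Notes to self, starting with the groups at the reacting atoms in the drawing of `CC(=O)OC[C:9](COC(C)=O)=[O+:6][O-:7].C[OH:3]>>CC(=O)OC[C:9](COC(C)=O)([O:6][OH:7])[O:3]C`: C9 bears two identical arms, each a methylene group whose oxygen is tied to an acetyl group, and these arms are acetate esters. As drawn, from left to right, this step is an addition of the O-H bond of a single water or alcohol molecule across a carbonyl oxide, computed in the gas phase.

The left side has two molecules. `CC(=O)OC[C:9](COC(C)=O)=[O+:6][O-:7]` is the carbonyl oxide: C9 has a double bond to O6, O6 carries a formal plus charge and is bonded to O7, and O7 is the terminal oxygen, with a formal minus charge. `C[OH:3]` is methanol, in which O3 holds a methyl group and H3.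

The right side has one molecule, `COC(COC(C)=O)(COC(C)=O)OO`, or with its labels `CC(=O)OC[C:9](COC(C)=O)([O:6][OH:7])[O:3]C`. C9-O3 forms, which puts the methanol oxygen on C9 as a methoxy group. O7-H3 forms and O3-H3 breaks: H3 passes from O3 to O7, and O7 becomes the hydroxyl end of a hydroperoxide group. C9-O6 drops to a single bond. In the product, C9 has four single bonds, to the two methylene carbons, to O3 and to O6. O6 now links C9 to O7. The product carries zero formal charges, whereas the carbonyl oxide has a plus and a minus on its two oxygens.

Each reaction energy is taken between the separate, relaxed molecules of the two sides; electronic energies in the gas phase are used throughout; both levels are run on one set of geometries, from B3LYP-D3(BJ)/def2-SVP. For this step the calculation gives a reaction energy of -42.5 kcal/mol at B3LYP/def2-SVP and of -47.6 kcal/mol at B3LYP-D3(BJ)/def2-SVP; the shift is -5.1 kcal/mol. Among the 95 steps counted for this class, the shift has a median of -4.5 kcal/mol, eight of ten from -6.9 kcal/mol to -2.8 kcal/mol; among those counted, this step lies inside that span. With a further step of this class in hand, take 4.5 kcal/mol off its reaction energy at B3LYP/def2-SVP to estimate the one at B3LYP-D3(BJ)/def2-SVP, with a margin of 2.4 kcal/mol, as far as that span reaches from the median; the margin is on the shift between the two levels alone, not on how accurate either level is. Applied to this step, the rule turns -42.5 kcal/mol into -47.0 kcal/mol (less 4.5 kcal/mol), against -47.6 kcal/mol at B3LYP-D3(BJ)/def2-SVP, a gap of 0.6 kcal/mol, inside the margin.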